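Look at the reactant `Clc1ccc([C:3]([O:9][CH2:7][CH:5]=[CH2:6])=[CH2:1])cc1` before anything else. C3 carries three things: the para-chlorophenyl ring, the terminal methylene C1 and the ether oxygen O9. On the other side of O9 hangs an allyl group, with C7 next to the oxygen, then C5, then the terminal methylene C6. What has to happen to reach the ketone `Clc1ccc([C:3](=[O:9])[CH2:1][CH2:6][CH:5]=[CH2:7])cc1`? The bond C1-C6 forms and the bond O9-C7 breaks. Around them C3-O9 rises to a double bond and C7-C5 rises to a double bond, while C1-C3 drops to a single bond and C5-C6 drops to a single bond. At the transition state the reacting atoms form a ring of six atoms, and its shape is a boat.

How high would you place it with no computer at hand? The forecaster reasoned that the aryl group on C3 would steady the charge developing there and conjugate with the new carbonyl group, and it reasoned that this should bring the barrier down somewhat. The remote chlorine was expected to matter hardly at all. The forecaster judged that a boat should cost extra over a chair through eclipsing across the ring and repulsion between the flagpole positions. For the reaction energy, the forecaster argued that gaining a strong carbonyl bond conjugated with the ring should make the step clearly exothermic.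

Now you need a convention: what follows is electronic energy at ωB97M-V/def2-TZVP on geometries from B3LYP-D3(BJ)/def2-SVP in the gas phase wherever nothing else is named, with each barrier counted from the reactant at its lowest located minimum. For this saddle point the calculation finds a barrier in electronic energy above the reactant at its lowest located minimum at ωB97M-V/def2-TZVP//B3LYP-D3(BJ)/def2-SVP in the gas phase that comes to 34.2 kcal/mol. On the height of the boat, the blind forecast of 36.0 kcal/mol for the barrier in electronic energy above the reactant at its lowest located minimum at ωB97M-V/def2-TZVP//B3LYP-D3(BJ)/def2-SVP in the gas phase came out 1.8 kcal/mol too high, which counts as a hit. The blind forecast of -20.0 kcal/mol for the reaction energy in electronic energy between the separate, relaxed molecules of the two sides at ωB97M-V/def2-TZVP//B3LYP-D3(BJ)/def2-SVP in the gas phase came out 0.7 kcal/mol too high, which counts as a hit.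

Is that one figure the barrier? It is one of several. Walk through the kinds of energy with me. The zero-point step comes next: going from electronic energy to electronic energy with zero-point energy at B3LYP-D3(BJ)/def2-SVP in the gas phase lowers the barrier, counted from the reactant at its lowest located minimum, by 1.2 kcal/mol. With the thermal terms added, going from electronic energy to enthalpy at B3LYP-D3(BJ)/def2-SVP in the gas phase lowers the barrier, counted from the reactant at its lowest located minimum, by 1.6 kcal/mol. The harmonic free energy is the following stop, where you get a barrier in free energy (harmonic, 1 atm) above the reactant at its lowest located minimum at ωB97M-V/def2-TZVP//B3LYP-D3(BJ)/def2-SVP in the gas phase that comes to 33.6 kcal/mol. What about the softest vibrations? Treat them differently, and going from electronic energy to free energy (low modes after Grimme, 1 atm) at B3LYP-D3(BJ)/def2-SVP in the gas phase moves the barrier, counted from the reactant at its lowest located minimum, by 0.6 kcal/mol, which counts as about the same. One choice remains, the standard state. For dissolved species a free energy is referred by convention to a concentration of one mole per litre, whereas a gas is referred to a pressure of one atmosphere. With both choices made, you arrive at a barrier in free energy (low modes after Grimme, 1 M) above the reactant at its lowest located minimum at ωB97M-V/def2-TZVP//B3LYP-D3(BJ)/def2-SVP in the gas phase that comes to 33.6 kcal/mol.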